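`C([CH:1]=[CH2:5])Oc1c(ccc([c:7]1)[C@H]1CC(=NN1)c1cc(c(c(OC)c1)OC)OC)OC`

How high is the barrier that separates the radical carbon C7 from C1 of the allyl group in the same molecule? Read the structures: `C([CH:1]=[CH2:5])Oc1c(ccc([c:7]1)[C@H]1CC(=NN1)c1cc(c(c(OC)c1)OC)OC)OC>>c12OC[C@H:1]([CH2:5])[c:7]1c([C@H]1CC(c3cc(OC)c(OC)c(c3)OC)=NN1)ccc2OC`. In kind, the step is a closure of a five-membered ring by an aryl radical at an allyl group.

What must change? One bond forms, C1-C7, and none breaks. C5-C1 becomes single. What stands around the reacting atoms? C7 lies in a benzene ring, between the carbon that bears the allyl ether oxygen and the carbon that bears the ring with two nitrogens. C1 carries one hydrogen, C5 and the methylene group joined to that oxygen. In the product a new five-membered ring holds the ether oxygen and this methylene group. C5 stands outside the new ring as a methylene end with the unpaired electron.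

How close are C1 and C7 in the transition state, and how far has C5-C1 stretched there? The transition state shows C1-C7 at 2.31 Å at the saddle, beside a C5-C1 distance of 1.35 Å in the transition state. For comparison, the reactant has a C5-C1 separation of 1.32 Å at the reactant end. The product has C1-C7 at 1.52 Å at the end of the path, beside a C5-C1 separation of 1.49 Å at the product end.

The question from the opening remains: what does this closure cost in energy? From here on, gas-phase electronic energy is meant, counted from the reactant-side minimum. Geometries and energies are those of OrbMol v2 (a neural network potential). The step carries a barrier that comes to 4.6 kcal/mol. And what lies on the far side of that barrier? For the whole step the calculation returns a reaction energy of -30.6 kcal/mol between the path's two minima. A single starting conformer stands behind the barrier. The potential aims to copy ωB97M-V in def2-TZVPD.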